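Which groups sit at the reacting atoms of `[H]/N=[CH:9]\[N:6](C)C=C.N=[CH2:8]>>[H]/N=[CH:8]\[CH:9]=N/[H].C=C[NH:6]C`? C9 carries one hydrogen and a double bond to a nitrogen with one hydrogen, and its single bond leads to N6, which bears a methyl group and a vinyl group. Neither reactant holds a ring, and every atom is drawn without a formal charge. The smaller molecule is methanimine: C8 carries H8, a second hydrogen and a double bond to a nitrogen with one hydrogen.

The steps of one class all share one pattern of changing bonds between the same elements; in this step a carbon-carbon bond forms, a hydrogen-nitrogen bond forms, a carbon-hydrogen bond breaks and a carbon-nitrogen bond breaks; the members are steps that start from two molecules, taken from a public data set and computed anew. In the steps of one class the same bonds change and the same ones share an atom; the members have at most 10 non-hydrogen atoms.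

Which bonds change between the named atoms? Two bonds form and two break. H8 leaves C8 and passes to N6: H8-C8 breaks and N6-H8 forms. N6 parts from C9: N6-C9 breaks, and C8-C9 forms. At the saddle point the reacting atoms C8, H8, N6 and C9 form a ring of four atoms.

What is new in the products? The new C8-C9 bond joins the two imine carbons in `[H]/N=[CH:8]\[CH:9]=N/[H]`, where C8 and C9 each bear one hydrogen and a double bond to nitrogen. In `C=C[NH:6]C`, N6 now bears the former H8 next to its methyl and vinyl groups.

Electronic energies in the gas phase, barriers from the separated molecules; both levels on geometries from B3LYP-D3(BJ)/def2-SVP.

Between B3LYP-D3(BJ)/def2-SVP and ωB97M-V/def2-TZVP this step's barrier moves by +4.1 kcal/mol: from 79.8 kcal/mol to 83.9 kcal/mol. For that change the class's median is +4.6 kcal/mol over 130 steps computed alike; eight of ten lie between +3.1 kcal/mol and +6.4 kcal/mol; this step lies inside that span. The barrier at ωB97M-V/def2-TZVP of a next step computed alike is estimated by its barrier at B3LYP-D3(BJ)/def2-SVP with the class's median added, give or take 1.8 kcal/mol: in the class itself that held for eight of ten or more of the steps. Left as it stands, this step's 79.8 kcal/mol at B3LYP-D3(BJ)/def2-SVP lies 4.1 kcal/mol from its barrier at ωB97M-V/def2-TZVP; once the median is added the distance is 0.5 kcal/mol (the sum: 84.4 kcal/mol): within the allowance. The 130 steps counted include this step.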